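On seeing the two structures, the forecaster thought of a four-membered ring closure in which a carbon-carbon double bond adds across a carbon-oxygen double bond. The drawn reaction is `C/[CH:3]=[CH:7]\N.N=[C:8]=[O:4]>>[H]/N=[C:8]1/[O:4][C@H:7](N)[C@@H:3]1C`. The two molecules need names at the outset: partner A is `C/[CH:3]=[CH:7]\N`, which bears C3 and C7, and partner B is `N=[C:8]=[O:4]`, which bears O4 and C8. Two new bonds appear in the product. C3-C8 forms between the methyl-bearing alkene carbon and the central carbon of the cumulene. C7-O4 forms between the amino-bearing alkene carbon and the oxygen. The product is a ring of four atoms, C3, C8, O4 and C7, with an exocyclic imine group left on C8.

The forecaster reasoned that the amino group on C7 would push electron density onto C3. It reasoned that C8 should be the electrophilic centre, since it stands between nitrogen and oxygen. From this pairing the forecaster expected the carbon-carbon bond to be close to complete at the transition state. The carbon-oxygen contact was expected to remain long, since the oxygen should swing in only once positive charge had built up on C7. For the barrier, the forecaster thought that the small ring and the bending of the cumulene would push the height up, while it thought that the pairing of nucleophile and electrophile would pull it down. It also reasoned that the absence of a solvent would leave the polar transition state without support. For the position on the path, the forecaster argued that the saddle point should be governed by the initial attack and not by ring closure, and it guessed an early transition state.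

The geometry of the saddle point comes before any energy. The calculation gives C3-C8 at 1.69 Å and C7-O4 at 2.32 Å at the transition state, and the vibrational analysis gives a single imaginary frequency of 549i cm-1. For reference, the calculation gives a C3-C8 distance of 1.53 Å at the product end of the path and a C7-O4 distance of 1.49 Å. How far each bond has come is a matter of bond orders, and a convention is needed here: charges are IAO charges and bond orders are Wiberg bond orders in the IAO basis, at B3LYP-D3(BJ)/def2-SVP. On that footing, C3-C8 stands at 73% of its change in bond order at the transition state, and C7-O4 stands at 13% of its change in bond order. As for the course of the whole path, along the path the bonds change in one stage, and along the path C7-O4 lags behind C3-C8. The unevenness of the two bonds is expressed by the calculation as a synchronicity of 0.30 at the transition state.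

The flow of charge between the two molecules is the next question. According to the calculation, partner A has given up 0.52 e of charge at the transition state. At the atoms of the open end of the ring, the calculation gives C7 with a charge of 0.16 e at the transition state and O4 with a charge of -0.59 e. The frontier orbitals of the separate molecules give the direction of this flow: the gap from the HOMO of partner A to the LUMO of partner B at B3LYP-D3(BJ)/def2-SVP, 5.4 eV, is smaller than the gap from the HOMO of partner B to the LUMO of partner A at B3LYP-D3(BJ)/def2-SVP, 9.6 eV.

Only now does the height of the saddle point come into view, and a convention applies here too: energies are given in electronic energy at ωB97M-V/def2-TZVP//B3LYP-D3(BJ)/def2-SVP in the gas phase, unless something else is named, and a barrier is counted from the separated molecules. The calculation gives a 29.6 kcal/mol barrier in electronic energy above the separated molecules at ωB97M-V/def2-TZVP//B3LYP-D3(BJ)/def2-SVP in the gas phase. What this height is made of can be asked at the level of the geometry, where each molecule is bent into its shape at the saddle point and the two are then allowed to interact. In that analysis, the 15.5 kcal/mol of electronic energy to distort partner A, the 36.3 kcal/mol of electronic energy to distort partner B and the electronic interaction energy of -23.9 kcal/mol between them add up to the barrier of 27.9 kcal/mol in electronic energy above the separated molecules at B3LYP-D3(BJ)/def2-SVP in the gas phase. On the two costs of bending, the electronic distortion energy of partner A at B3LYP-D3(BJ)/def2-SVP in the gas phase, 15.5 kcal/mol, is smaller than that of partner B, 36.3 kcal/mol.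

The four guesses can now be taken one at a time. On the carbon-carbon distance: the blind forecast of 1.95 Å for C3-C8 at the transition state came out 0.26 Å too long. On the carbon-oxygen distance: the forecast of 2.50 Å for C7-O4 came out 0.18 Å too long. On the height of the saddle point: the blind forecast of 19.0 kcal/mol for the barrier in electronic energy above the separated molecules at ωB97M-V/def2-TZVP//B3LYP-D3(BJ)/def2-SVP in the gas phase came out 10.6 kcal/mol too low. On the place of the saddle point along the path: the blind forecast that the transition state would be early does not hold: this is a central transition state.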